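`C/[C:8](C1OCCO1)=[S+:4]\[O-:2].C[CH:5]=[CH2:9]>>C[C@@:8]1(C2OCCO2)[S:4][O:2][CH2:9][C@H:5]1C`

`C/[C:8](C1OCCO1)=[S+:4]\[O-:2].FC(F)(F)[CH:5]=[CH2:9]>>C[C@:8]1(C2OCCO2)[S:4][O:2][CH2:9][C@@H:5]1C(F)(F)F`

As drawn, from left to right, either reaction is a 1,3-dipolar cycloaddition of a sulfine (a thiocarbonyl oxide) to an alkene.

Both the methyl member and the trifluoromethyl member start from one and the same sulfine, and in both the alkene has C5 doubly bonded to the methylene carbon C9. In the sulfine, C8 carries a methyl group and a five-membered ring of three carbons and two oxygens, attached through the carbon that stands between the two ring oxygens. C8 is doubly bonded to S4, which bears a positive formal charge, and S4 is singly bonded to O2, which bears a negative formal charge. The atoms C8, S4 and O2 make up the dipole; C5 and C9 are the alkene atoms that add across its two ends. In both reactions two bonds form, C8-C5 and O2-C9, and none is drawn as breaking. C8-S4 drops to a single bond, and C5-C9 drops to a single bond. The one group that differs is the substituent on C5: a methyl group in the methyl member, a trifluoromethyl group in the trifluoromethyl member. This group is bonded directly to C5, an atom of the new bond C8-C5. Each product is a neutral, saturated ring of five atoms, running from C8 through S4, O2, C9 and C5 back to C8. In it, C8 keeps its methyl group and its ring of two oxygens, and C5 keeps the group that varies.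

A gap is called only where it is larger than 1.0 kcal/mol; for either member a barrier is the height above the separated molecules; both media are asked on one set of geometries, optimised in the gas phase; electronic energy and the level B3LYP-D3(BJ)/def2-SVP hold for every barrier here. Each member's transition state is the exo one; the endo paths are not compared here. In the gas phase the barrier is 16.1 kcal/mol for the methyl member and 12.8 kcal/mol for the trifluoromethyl member: the two lie 3.3 kcal/mol apart, and the trifluoromethyl member has the lower barrier. The methyl member's barrier stands at 17.9 kcal/mol and the trifluoromethyl member's at 16.1 kcal/mol in a conductor-like polarizable continuum model of acetonitrile; between the two lies a gap of 1.8 kcal/mol, the trifluoromethyl member being the lower. The methyl member's barrier moves by +1.8 kcal/mol from the gas phase to the conductor-like model of acetonitrile, the trifluoromethyl member's by +3.3 kcal/mol; the gap between the two, counted as the trifluoromethyl member's barrier less the methyl member's, changes from -3.3 kcal/mol to -1.8 kcal/mol, by 1.5 kcal/mol. With 436 pairs of 356 reactions of this class counted, the median size of a barrier's move is 2.2 kcal/mol, that of a gap's move 0.7 kcal/mol; 1.1 kcal/mol or less holds for eight of ten gaps; among the 297 pairs with a called gap in the gas phase the order is the same in the conductor-like model of acetonitrile for 252, the other way round for none and too close to call for 45; this pair is among those counted. If a further pair of this class is in question, the estimate of the gap in the conductor-like model of acetonitrile is the gap in the gas phase, to within 1.1 kcal/mol in eight cases of ten; against a gap's 0.7 kcal/mol, a barrier's own median move is 2.2 kcal/mol: twice as much or more; how true the continuum model is lies outside these numbers. For this pair the gap's move is 1.5 kcal/mol: beyond the 1.1 kcal/mol of eight in ten; the order of the two holds, with the trifluoromethyl member the lower in the gas phase as in the conductor-like model of acetonitrile.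

How often such an estimate holds was counted on some computed cases of the class; for further cases it may hold less often.

The def2-SVP basis is too small for the bonds of oxidised sulfur. With the geometries unchanged, a better level, ωB97M-V/def2-TZVP, gives gas-phase barriers of 27.3 kcal/mol for the methyl member and 24.8 kcal/mol for the trifluoromethyl member.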